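Can you walk me through what happens to this five-membered ring, from one end of the path to the other?

Gladly, and we start at the reactant end, with the ring on the left of this reaction: `Br[C:2]1=[C:5](c2ccccc2)[O:6][C:7](=[O:9])[C:3]1=[O:10]>>[O+:9]#[C-:7].Br[C:2]([C:5](c1ccccc1)=[O:6])=[C:3]=[O:10]`. The step drawn here, read from left to right, is a loss of carbon monoxide from a furan-2,3-dione to an alpha-oxoketene.

Read the left side atom by atom. The ring holds five atoms: C2, C5, O6, C7 and C3. C2 carries the bromine and C5 carries the phenyl group, and a double bond joins these two carbons. O6 is the ring oxygen, bonded to C5 and to C7. C7 and C3 are neighbouring carbonyl carbons, with O9 on C7 and O10 on C3.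

Now read the right side. C7 and O9 stand alone there as carbon monoxide, and the other molecule is an open chain in which C2 still carries the bromine and is bonded to C3 and C5. C7 has two bonds to the ring, so two bonds must break: O6-C7 and C7-C3. In the drawn chain, O6-C5 rises to a double bond, C3-C2 rises to a double bond, and C2-C5 drops to a single bond; in the carbon monoxide, C7-O9 rises to a triple bond.

For everything that comes, the level is B3LYP-D3(BJ)/def2-SVP in the gas phase and the energies are given in electronic energy, unless something else is named; a barrier is counted from the minimum at the reactant end of the path. For the bonds, bond orders are Wiberg bond orders in the IAO basis and charges are IAO charges.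

Now turn to the atoms O6, C7 and C3: 25% into the stretch of the path in which the bonds change, the electronic energy at B3LYP-D3(BJ)/def2-SVP in the gas phase stands at 25.8 kcal/mol above the minimum at the reactant end of the path; O6-C7 is 1.82 Å long (bond order 0.50), C7-C3 is 1.77 Å long (0.69). The path has a single stage.

Do O6-C7 and C7-C3 break together, or one after the other? Along the path C7-C3 lags behind O6-C7.

Where on the path does the transition state lie? The transition state comes at 53% of the stretch of the path in which the bonds change. For the climb up to it, the calculation yields a 34.7 kcal/mol barrier in electronic energy above the minimum at the reactant end of the path at B3LYP-D3(BJ)/def2-SVP in the gas phase. Beside it stands a 32.4 kcal/mol barrier in electronic energy above the minimum at the reactant end of the path at ωB97M-V/def2-TZVP//B3LYP-D3(BJ)/def2-SVP in the gas phase.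

How far have the bond changes come at that place? Judged by how far the bond changes have come at the transition state, 72% on average (under 40% early, over 60% late), the transition state is late; the per cent of the stretch says where it lies on the way, which is another measure.

Now look again at O6-C7 and C7-C3: 76% into the stretch of the path in which the bonds change, the electronic energy at B3LYP-D3(BJ)/def2-SVP in the gas phase stands at 32.9 kcal/mol above the minimum at the reactant end of the path; O6-C7 is 2.34 Å long (bond order 0.11), C7-C3 is 2.42 Å long (0.12).

The point at 76% of that stretch is not the path's end: its energy stands 8.2 kcal/mol above the minimum at the product end of the path. The calculation gives a 24.7 kcal/mol reaction energy in electronic energy between the minima at the two ends of the path at B3LYP-D3(BJ)/def2-SVP in the gas phase. B3LYP-D3(BJ)/def2-SVP puts this step's reaction energy too high: on the same geometries ωB97M-V/def2-TZVP gives +17.0 kcal/mol.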